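The reaction as drawn, `CC(C)O/C=[C:3]1\[CH2:1][C:6](=O)[O:4]1>>CC(C)OC=[C:3]=[CH2:1].O=[C:6]=[O:4]`, puts an isopropoxy group on the alkene carbon next to C3, and that alkene carbon is joined to C3 by a double bond outside the ring.

As drawn, from left to right, this step is a loss of carbon dioxide from a 4-alkylidene beta-lactone to an allene.

The left side is one molecule, `CC(C)O/C=[C:3]1\[CH2:1][C:6](=O)[O:4]1`, whose lactone ring has four atoms. In that ring C1 is a methylene carbon and C6 is the carbonyl carbon, while O4 is the ring oxygen, bonded to both C3 and C6. The right side is two molecules. One is the allene `CC(C)OC=[C:3]=[CH2:1]`, with the isopropoxy group on one end and a methylene end at C1. The other is carbon dioxide, `O=[C:6]=[O:4]`, which holds C6 and O4.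

Two ring bonds are gone on the product side: C1-C6 breaks and O4-C3 breaks. The drawing joins no new pair of atoms. C1-C3 rises to a double bond, and C3 then stands between two double bonds as the central carbon of the allene. C6-O4 rises to a double bond, and C6 then carries two double bonds to oxygen. C1 bears two hydrogens on both sides of the arrow.

The two reaction energies told here are taken between the separate, relaxed molecules of the two sides, as the product side's energy less the reactant side's; the geometries, the harmonic frequencies and the energies all come from one level, B3LYP-D3(BJ)/def2-SVP in the gas phase; the class is one in which one molecule becomes two. For this step the calculation gives a reaction energy of -0.8 kcal/mol in electronic energy and of -3.8 kcal/mol with zero-point energy: its correction is -3.0 kcal/mol. The correction is a change in zero-point energy, the energy that every vibration keeps even at absolute zero: two molecules made from one have fewer vibrations together than the one had. Whatever the class, over 8,900 computed steps in which one molecule becomes two, the largest with 27 non-hydrogen atoms, the corrections have their median at -3.7 kcal/mol; -5.0 kcal/mol to -2.4 kcal/mol holds four in five; a step of an unknown class can go by the rule by the count of molecules: take 3.7 kcal/mol off its electronic reaction energy, with a margin of 1.3 kcal/mol. For the 62 steps counted in this class alone the correction has a median of -3.1 kcal/mol and spans -3.3 kcal/mol to -2.9 kcal/mol in four cases of five; the step told here stands inside that range. To estimate the reaction energy with zero-point energy of a further step of this class, take 3.1 kcal/mol off its electronic reaction energy and allow a margin of 0.2 kcal/mol, that range's farthest reach from its median, which covers at least four in five of the counted steps; the two margins come from how far the corrections scatter; the error of the level itself is in neither. On this step, by the count of molecules alone, -0.8 kcal/mol less 3.7 kcal/mol gives -4.5 kcal/mol, which lies 0.7 kcal/mol from the computed -3.8 kcal/mol: inside the count's margin of 1.3 kcal/mol. The class's rule yields -0.8 kcal/mol less 3.1 kcal/mol, that is -3.9 kcal/mol, and leaves 0.1 kcal/mol to the computed -3.8 kcal/mol: inside the class's margin of 0.2 kcal/mol; the nearer estimate is the class's.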